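`c1coc(-[c:10]2[c:7]([O:6][CH2:9][CH:5]=[CH2:2])cc[cH:3][cH:1]2)n1`

Look at what sits on the reacting atoms. C7 is a benzene ring carbon that carries O6, and O6 carries an allyl chain running C9, C5, C2, with C2 as the open methylene end. The neighbouring ring carbon, C10, bears an oxazole ring. The step as drawn is `c1coc(-[c:10]2[c:7]([O:6][CH2:9][CH:5]=[CH2:2])cc[cH:3][cH:1]2)n1>>C1=C[CH:3]=[CH:1][C@@:10](c2ncco2)([CH2:2][CH:5]=[CH2:9])[C:7]1=[O:6]`. As drawn, from left to right, this step is a Claisen-type [3,3]-sigmatropic rearrangement of an allyl vinyl or allyl aryl ether, sulfide or amine.

Reading the two sides against each other, C10-C2 forms and O6-C9 breaks. C7-O6 rises to a double bond, C9-C5 rises to a double bond, and C5-C2 drops to a single bond. C10 ends up with four carbon neighbours, holding both the oxazole ring and the allyl chain, and the six-membered ring is now a ketone at C7. In the calculation the transition state is a chair.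

How high is the climb to that saddle point? And how far does the figure move when the kind of energy or the method changes? Unless something else is named, an energy here is an electronic energy at ωB97M-V/def2-TZVP on geometries from B3LYP-D3(BJ)/def2-SVP in the gas phase and a barrier is counted from the reactant at its lowest located minimum. On that footing the step has a 40.1 kcal/mol barrier at ωB97M-V/def2-TZVP//B3LYP-D3(BJ)/def2-SVP in the gas phase, in electronic energy, above the reactant at its lowest located minimum.

Now go through the kinds of energy. With zero-point energy in the count, the step shows a 38.4 kcal/mol barrier at ωB97M-V/def2-TZVP//B3LYP-D3(BJ)/def2-SVP in the gas phase, in electronic energy with zero-point energy, above the reactant at its lowest located minimum. Enthalpy comes next, with a 38.1 kcal/mol barrier at ωB97M-V/def2-TZVP//B3LYP-D3(BJ)/def2-SVP in the gas phase, in enthalpy, above the reactant at its lowest located minimum. Free energy brings a 39.5 kcal/mol barrier at ωB97M-V/def2-TZVP//B3LYP-D3(BJ)/def2-SVP in the gas phase, in free energy (harmonic, 1 atm), above the reactant at its lowest located minimum. The treatment of low modes after Grimme places the entropy of each vibration between that of a harmonic oscillator and that of a free rotor, the softer the vibration the closer to the rotor, while zero-point energy and enthalpy stay harmonic. That treatment gives a 39.0 kcal/mol barrier at ωB97M-V/def2-TZVP//B3LYP-D3(BJ)/def2-SVP in the gas phase, in free energy (low modes after Grimme, 1 atm), above the reactant at its lowest located minimum. A change of standard state comes last among the kinds, and it gives a 39.5 kcal/mol barrier at ωB97M-V/def2-TZVP//B3LYP-D3(BJ)/def2-SVP in the gas phase, in free energy (harmonic, 1 M), above the reactant at its lowest located minimum. With the low modes treated after Grimme, the same change gives a 39.0 kcal/mol barrier at ωB97M-V/def2-TZVP//B3LYP-D3(BJ)/def2-SVP in the gas phase, in free energy (low modes after Grimme, 1 M), above the reactant at its lowest located minimum.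

Now hold the structures still and change the method. Keeping the structures of the saddle point and of the minima on both sides as B3LYP-D3(BJ)/def2-SVP gave them, the barrier in electronic energy above the reactant at its lowest located minimum in the gas phase is 34.9 kcal/mol at B3LYP-D3(BJ)/def2-SVP, 37.0 kcal/mol at PBE0-D3(BJ)/def2-TZVP, 42.3 kcal/mol at ωB97X-D/def2-SVP and 40.1 kcal/mol at ωB97M-V/def2-TZVP. Two of those figures can also be set against the level that produced the geometries. With B3LYP-D3(BJ)/def2-SVP as the reference, PBE0-D3(BJ)/def2-TZVP//B3LYP-D3(BJ)/def2-SVP gives a barrier, counted from the reactant at its lowest located minimum, that is 2.1 kcal/mol higher, in electronic energy in the gas phase. With B3LYP-D3(BJ)/def2-SVP as the reference, ωB97X-D/def2-SVP//B3LYP-D3(BJ)/def2-SVP gives a barrier, counted from the reactant at its lowest located minimum, that is 7.4 kcal/mol higher, in electronic energy in the gas phase.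

Where does the step lead? The path ends with a reaction energy of 16.2 kcal/mol at B3LYP-D3(BJ)/def2-SVP in the gas phase, in electronic energy, between the minima at the two ends of the path. The calculation also has a reaction energy of 12.8 kcal/mol at ωB97M-V/def2-TZVP//B3LYP-D3(BJ)/def2-SVP in the gas phase, in electronic energy, between the minima at the two ends of the path.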